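Take the step `CC[C@H]1[C@H](C=O)[C@H:2]2[CH:6]=[CH:1][C@@H:7]1[C:3](=O)[O:5]2>>O=[C:3]=[O:5].CC[C@H]1[C@H](C=O)[CH:2]=[CH:6][CH:1]=[CH:7]1`. The forecaster reasoned that the step would be driven by the release of very stable, linear carbon dioxide together with the formation of a conjugated diene ring. Six carbons form the main ring of the bicyclic reactant: C2, C6, C1, C7 and the two saturated carbons that bear the formyl group and the ethyl group. A bridge made of the carbonyl carbon C3 and the ester oxygen O5 spans C7 and C2, and C1 and C6 share the one ring double bond. Two bonds break, C7-C3 and C2-O5, and carbon dioxide leaves. On the product side, C7-C1 and C6-C2 rise to double bonds, C1-C6 drops to a single bond, and O5-C3 rises to a double bond.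

The forecaster judged the driving force to be moderate because the new diene would only be conjugated. It expected a barrier that heating could overcome. The forecaster reasoned that the two breaking bonds would stretch unequally. It thought that the polar carbon-oxygen bond of the ester link would pass lone-pair character to the developing carbon dioxide while C2 would take on allylic character. The forecaster argued that C7-C3 should be stretched further at the saddle than C2-O5 because the carbonyl carbon would already be partly rehybridizing toward a linear geometry. It guessed a length for each bond on that ordering. With both bonds stretched to a like extent and the diene only partly formed, the transition state should sit midway along the path.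

As drawn, from left to right, this step is a retro-Diels-Alder loss of carbon dioxide from the bicyclic adduct of a 2-pyrone and an alkene.

The optimised reactant has C7-C3 measuring 1.53 Å at the reactant end of the path, and the saddle point has C7-C3 measuring 1.77 Å at the transition state. The forecast of 2.30 Å for C7-C3 proved 0.53 Å too long. For the carbon-oxygen bond, the computed structures have C2-O5 measuring 1.45 Å at the reactant end of the path and C2-O5 measuring 2.18 Å at the transition state. The forecast of 2.00 Å for C2-O5 proved 0.18 Å too short. Motion through the saddle point comes with a single imaginary frequency of 513i cm-1. In that mode, C7-C3 makes up 61% of the stretching of the two breaking bonds in the imaginary mode, and C2-O5 makes up 39% of the stretching of the two breaking bonds in the imaginary mode.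

How far have the bonds come at the saddle point? The bond orders are of Wiberg's kind, in the IAO basis and the charges are IAO charges, at B3LYP-D3(BJ)/def2-SVP. The bond order of C7-C3 at the transition state, 0.60, is larger than that of C2-O5, 0.27. Within the main ring, the structure has a bond order of 1.26 for C7-C1 at the transition state, a bond order of 1.44 for C6-C2 and a bond order of 1.44 for C1-C6. The departing bridge has a bond order of 1.49 for O5-C3. C7-C3 has covered 36% of the way to its product bond order, and C2-O5 has covered 71% of the way to its product bond order. On average the two breaking bonds stand at 53% of their change in bond order. The blind forecast that the transition state would be central holds: this is a central transition state. The path has a single stage.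

The energies come next. The level is ωB97M-V/def2-TZVP//B3LYP-D3(BJ)/def2-SVP in the gas phase, the energies are given in electronic energy and a barrier is counted from the minimum at the reactant end of the path, unless something else is named. The calculation gives a reaction energy of -5.9 kcal/mol between the minima at the two ends of the path, in electronic energy at ωB97M-V/def2-TZVP//B3LYP-D3(BJ)/def2-SVP in the gas phase. For the climb, with the saddle point and the minima on both sides kept as optimised at B3LYP-D3(BJ)/def2-SVP, the barrier in electronic energy above the minimum at the reactant end of the path in the gas phase comes to 31.6 kcal/mol at B3LYP-D3(BJ)/def2-SVP, 36.8 kcal/mol at PBE0-D3(BJ)/def2-SVP, 36.0 kcal/mol at ωB97X-D/6-311+G(d,p), 39.0 kcal/mol at ωB97X-D/def2-SVP and 38.6 kcal/mol at ωB97M-V/def2-TZVP. The blind forecast of 30.0 kcal/mol for the barrier in electronic energy above the minimum at the reactant end of the path at ωB97M-V/def2-TZVP//B3LYP-D3(BJ)/def2-SVP in the gas phase proved 8.6 kcal/mol too low.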